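`Clc1ccccc1[C:4]1=[CH:1][CH2:6]O[CH2:9]1`

What happens to the barrier for losing a hydrogen molecule from a five-membered ring when the group on C4 is trimethylsiloxy in place of 2-chlorophenyl? The structures come first. `Clc1ccccc1C1=CCOC1` and `C[Si](C)(C)OC1=CCOC1` share a ring of four carbons and one oxygen, and they differ in that one group alone. With labels, the 2-chlorophenyl member reacts as `Clc1ccccc1[C:4]1=[CH:1][CH2:6]O[CH2:9]1>>Clc1ccccc1-[c:4]1[cH:1][cH:6]o[cH:9]1.[H][H]`, and the trimethylsiloxy member as `C[Si](C)(C)O[C:4]1=[CH:1][CH2:6]O[CH2:9]1>>C[Si](C)(C)O[c:4]1[cH:1][cH:6]o[cH:9]1.[H][H]`. Two bonds break, H6-C6 and C9-H9, and H6-H9 forms. C6-C1 and C4-C9 gain double-bond character, while C1-C4 drops to a single bond. The group stands on C4, an atom whose bond orders change and whose neighbours stay the same. C9, which carries H9, is joined directly to C4. C6, which carries H6, is joined to C4 through C1. Two things are open. What does the exchange do to the barrier? And do the reacting atoms look any different at the transition state?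

A sceptic wants the energy scale settled at the outset: what follows is electronic energy at ωB97M-V/def2-TZVP on geometries from B3LYP-D3(BJ)/def2-SVP in the gas phase wherever nothing else is named, with each barrier counted from the reactant at its lowest located minimum. On that scale, from the 2-chlorophenyl member to the trimethylsiloxy member the barrier in electronic energy above the reactant at its lowest located minimum at ωB97M-V/def2-TZVP//B3LYP-D3(BJ)/def2-SVP in the gas phase goes up by 2.9 kcal/mol, from 53.1 kcal/mol to 56.0 kcal/mol.

A barrier is one number, and it says nothing yet about the saddle point behind it. To look there, bond orders and charges have to be defined, and the bond orders are of Wiberg's kind, in the IAO basis and the charges are IAO charges, at B3LYP-D3(BJ)/def2-SVP. Where on the path does the saddle point stand? In the calculation, the transition state is central in both members.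

The bond to question is C9-H9, on the atom beside the group, set against H6-C6 on the other side of the ring oxygen. Does either of them run ahead in one member? At the transition state of the 2-chlorophenyl member, H6-C6 and C9-H9 are about equally far along, and at the transition state of the trimethylsiloxy member, C9-H9 and H6-C6 are about equally far along.

What about the three forming and breaking bonds as a set, and the atoms that carry the hydrogens away? The two members are about the same in the mean share of their change in bond order that the three forming and breaking bonds have made, the charge on H6, the charge on C6, the charge on H9 and the synchronicity, all at the transition state.

C9 itself still has to be checked, as the ring atom beside the group. What charge does it carry? The charge on C9 at the transition state of the trimethylsiloxy member, -0.02 e, is more negative than that at the transition state of the 2-chlorophenyl member, 0.01 e.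

Then the far side of the saddle point has to be known: where does the step end? The reaction energy in electronic energy between the separate, relaxed molecules of the two sides at ωB97M-V/def2-TZVP//B3LYP-D3(BJ)/def2-SVP in the gas phase for the trimethylsiloxy member, 19.0 kcal/mol, is higher than that for the 2-chlorophenyl member, 13.8 kcal/mol.

One question remains: how do the two barriers stand on the geometries' own method? The barrier in electronic energy above the reactant at its lowest located minimum at B3LYP-D3(BJ)/def2-SVP in the gas phase for the trimethylsiloxy member, 52.8 kcal/mol, is higher than that for the 2-chlorophenyl member, 50.4 kcal/mol.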